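The question is how high the barrier of this step is, given that one saddle point can be quoted as several different numbers.

In `CC[N+:7](=[CH2:1])[O-:9].c1coc([C:3]#[CH:6])n1>>CC[N:7]1[CH2:1][CH:6]=[C:3](c2ncco2)[O:9]1`, C1 is an unsubstituted methylene end bonded to N7, N7 also carries the ethyl group and O9, C6 is the terminal alkyne carbon with its hydrogen, and C3 bears the oxazole ring. Two bonds form, C1-C6 and O9-C3, while C1-N7 drops to a single bond and C6-C3 drops to a double bond, so a five-membered ring closes. As drawn, from left to right, this step is a 1,3-dipolar cycloaddition of a nitrone to an alkyne.

The forecaster reasoned that the unsubstituted C1 would make approach easy. It argued that the nitrone was only modestly activated and that the alkyne was a relatively poor partner. The forecaster thought that the oxazole ring would withdraw electron density through its ring nitrogen and lower the empty orbital of the alkyne. It reasoned that conjugation would stabilise developing radical character at C3. On the reaction energy, the forecaster reasoned that two new sigma bonds would replace a pi bond of the alkyne and the pi system of the nitrone. It expected the weak nitrogen-oxygen single bond to cost some energy and conjugation with the oxazole to add stability. The step should release energy overall.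

For the numbers, unless something else is named, an energy here is an electronic energy at ωB97M-V/def2-TZVP on geometries from B3LYP-D3(BJ)/def2-SVP in the gas phase and a barrier is counted from the separated molecules. The calculation gives the step an 11.6 kcal/mol barrier above the separated molecules, in electronic energy at ωB97M-V/def2-TZVP//B3LYP-D3(BJ)/def2-SVP in the gas phase. The blind forecast of 15.0 kcal/mol for the barrier in electronic energy above the separated molecules at ωB97M-V/def2-TZVP//B3LYP-D3(BJ)/def2-SVP in the gas phase turned out 3.4 kcal/mol too high.

The first correction is the zero-point term, which yields a 12.6 kcal/mol barrier above the separated molecules, in electronic energy with zero-point energy at ωB97M-V/def2-TZVP//B3LYP-D3(BJ)/def2-SVP in the gas phase. Enthalpy comes next, with a 12.2 kcal/mol barrier above the separated molecules, in enthalpy at ωB97M-V/def2-TZVP//B3LYP-D3(BJ)/def2-SVP in the gas phase. Free energy then gives a 24.8 kcal/mol barrier above the separated molecules, in free energy (harmonic, 1 atm) at ωB97M-V/def2-TZVP//B3LYP-D3(BJ)/def2-SVP in the gas phase. The treatment of low modes gives a 25.7 kcal/mol barrier above the separated molecules, in free energy (low modes after Grimme, 1 atm) at ωB97M-V/def2-TZVP//B3LYP-D3(BJ)/def2-SVP in the gas phase.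

The standard state of a free energy for a dissolved species is a fixed reference concentration of that species, taken on the molar scale, where a pressure scale serves for gases. On the molar scale the step has a 22.9 kcal/mol barrier above the separated molecules, in free energy (harmonic, 1 M) at ωB97M-V/def2-TZVP//B3LYP-D3(BJ)/def2-SVP in the gas phase. The low-mode treatment on that scale gives a 23.8 kcal/mol barrier above the separated molecules, in free energy (low modes after Grimme, 1 M) at ωB97M-V/def2-TZVP//B3LYP-D3(BJ)/def2-SVP in the gas phase.

The count can also start from the complex that the two partners form. From there the path has a 16.6 kcal/mol barrier above the complex of the two partners, in electronic energy at ωB97M-V/def2-TZVP//B3LYP-D3(BJ)/def2-SVP in the gas phase. The same zero in free energy gives an 18.8 kcal/mol barrier above the complex of the two partners, in free energy (harmonic, 1 M) at ωB97M-V/def2-TZVP//B3LYP-D3(BJ)/def2-SVP in the gas phase. Counted from the complex of the two partners the barrier in electronic energy at B3LYP-D3(BJ)/def2-SVP in the gas phase is 7.0 kcal/mol higher than counted from the separated molecules. Keep basis-set superposition in mind: with a double-zeta basis, partners that sit close use each other's basis functions, so the complex and the saddle point both come out a few kcal/mol too low relative to the separated molecules.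

The step leads to the ring product. The path shows a reaction energy that comes to -44.2 kcal/mol between the minima at the two ends of the path, in electronic energy at B3LYP-D3(BJ)/def2-SVP in the gas phase. The path also shows a reaction energy that comes to -46.9 kcal/mol between the minima at the two ends of the path, in electronic energy at ωB97M-V/def2-TZVP//B3LYP-D3(BJ)/def2-SVP in the gas phase. The step has a reaction energy that comes to -53.1 kcal/mol between the separate, relaxed molecules of the two sides, in electronic energy at ωB97M-V/def2-TZVP//B3LYP-D3(BJ)/def2-SVP in the gas phase. The blind forecast of -46.0 kcal/mol for the reaction energy in electronic energy between the separate, relaxed molecules of the two sides at ωB97M-V/def2-TZVP//B3LYP-D3(BJ)/def2-SVP in the gas phase turned out 7.1 kcal/mol too high.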